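`CO[C@@H:4]1[C:1](=O)[CH:7]=[C:8]1CC(C)C`

Which of C1-C4, C1-C7, C8-C4 and C7-C8 have to be made or broken in `CO[C@@H:4]1[C:1](=O)[CH:7]=[C:8]1CC(C)C>>CO/[CH:4]=[C:8](/CC(C)C)[CH:7]=[C:1]=O`?

As drawn, from left to right, this step is an electrocyclic ring opening of a cyclobutenone to a vinylketene.

What is the reactant? It is a ring of four carbon atoms that holds a ketone carbonyl and one carbon-carbon double bond. Going round the ring, C4 is joined to C1, C1 to C7, C7 to C8, and C8 back to C4. C1 is the carbonyl carbon, and C7 and C8 share the ring double bond.

What sits at these atoms? C4 is a saturated carbon that bears a methoxy group and one hydrogen, and it is the one stereocentre of the drawing. C7 bears one hydrogen. C8 bears an isobutyl group, joined through its methylene end. Beyond the ring, C1 bears only its carbonyl oxygen.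

Which bond is lost? C1-C4 breaks. It joins the carbonyl carbon to the carbon with the methoxy group, and it is the one bond that breaks. No new connection forms between any two atoms. The remaining three changes are changes of order in bonds already present.

How do those orders change? C1-C7 rises to a double bond. C8-C4 rises to a double bond. C7-C8 drops to a single bond. The carbon-oxygen double bond at C1 stays as drawn, and the methoxy and isobutyl groups hold no bond that changes.

What is new in the product? `CO/[CH:4]=[C:8](\[CH:7]=[C:1]=O)CC(C)C` has no ring. It is an open chain with a ketene end at C1, and C4 is now a double-bond carbon that bears the methoxy group and is no longer a stereocentre. As drawn, the methoxy group and C7 stand cis across the new double bond.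

In this class one molecule passes through the saddle point; level, geometries and harmonic frequencies: B3LYP-D3(BJ)/def2-SVP; an ideal gas, 298.15 K, 1 atm; barriers count from the reactant at its lowest located minimum.

From electronic to Gibbs free energy a barrier adds three changes: zero-point energy, thermal enthalpy, and entropy times minus the temperature.

This reaction's barrier: 35.4 kcal/mol in electronic energy, 33.1 kcal/mol in free energy; the correction is -2.3 kcal/mol.

One molecule keeps its translation and nearly all its rotation: the entropy term alone comes to -0.4 kcal/mol.

606 reactions of the class are counted: their median correction is -1.8 kcal/mol, and four of five run from -2.4 kcal/mol to -1.3 kcal/mol; here it lies inside that range.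

Taking 1.8 kcal/mol off the electronic barrier of each of these reactions gave the one in free energy to within 0.6 kcal/mol in at least four cases in five: the margin to keep.

What the median correction gives here, 33.6 kcal/mol, misses the computed 33.1 kcal/mol by 0.5 kcal/mol: inside the margin.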